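Which molecules stand on each side of this step, and which bonds between its labelled atoms are new or gone? In the drawn reaction `C[C@H]1[C@H](S(C)(=O)=O)[C@@H:4]2[CH:6]=[N:2][C@H:3]1[N:1]=[N:5]2>>C[C@H]1[C@H](S(C)(=O)=O)[CH:4]=[CH:6][N:2]=[CH:3]1.[N:5]#[N:1]`, a methylsulfonyl group sits on the ring carbon next to C4 and a methyl group sits on the ring carbon next to C3. As drawn, from left to right, this step is a retro-Diels-Alder loss of dinitrogen from the bridged adduct of an azine and an alkene or allene. The reactant `C[C@@H]1[C@H:3]2[N:2]=[CH:6][C@H:4]([N:5]=[N:1]2)[C@H]1S(C)(=O)=O` is a single bicyclic molecule: its bridgehead carbons C3 and C4, each bearing one hydrogen, are spanned by three bridges of two atoms. N1 and N5 make up one bridge, joined by a double bond. N2 and C6 make up another, also joined by a double bond. The two substituted carbons make up the remaining bridge. The product side holds two molecules: `C[C@@H]1[CH:3]=[N:2][CH:6]=[CH:4][C@H]1S(C)(=O)=O`, a six-membered ring with one nitrogen atom, and dinitrogen, `[N:5]#[N:1]`. C4-N5 breaks and N1-C3 breaks. N5-N1 rises to a triple bond. C4-C6 rises to a double bond, C3-N2 rises to a double bond, and N2-C6 drops to a single bond. No bond forms between atoms that are unbonded in the reactant. C3 and C4 are stereocentres in the reactant and doubly bonded ring carbons in the product. The two reaction energies told here are taken between the separate, relaxed molecules of the two sides, as the product side's energy less the reactant side's; throughout this class one molecule becomes two; energies, geometries and harmonic frequencies alike come from B3LYP-D3(BJ)/def2-SVP, gas phase. This step's reaction energy is -32.7 kcal/mol in electronic energy and -36.8 kcal/mol with zero-point energy: a correction of -4.1 kcal/mol. Zero-point energy is what vibrations hold even at absolute zero; where one molecule splits, some of its vibrations turn into translation and rotation of the two parts, which takes from the product side's zero-point energy. Over all 8,144 computed steps in which one molecule becomes two, whatever their class, none larger than 24 non-hydrogen atoms, the middle one of the corrections is -3.8 kcal/mol; four in five stay between -5.0 kcal/mol and -2.4 kcal/mol; where no class is known, take 3.8 kcal/mol off the electronic reaction energy and keep a margin of 1.4 kcal/mol. Among 538 counted steps of this class the median correction is -4.1 kcal/mol; -4.4 kcal/mol to -3.8 kcal/mol holds four in five; this step lies inside that range. The reaction energy with zero-point energy of a further step of this class is estimated by its electronic reaction energy less 4.1 kcal/mol, the margin being 0.3 kcal/mol, that range's farthest reach from its median; neither margin says how accurate a reaction energy is at this level: each measures the spread of the correction. On this step, by the count of molecules alone, -32.7 kcal/mol less 3.8 kcal/mol gives -36.5 kcal/mol, 0.3 kcal/mol from the computed -36.8 kcal/mol: inside the count's margin of 1.4 kcal/mol. The class's rule on this step: -32.7 kcal/mol less 4.1 kcal/mol gives -36.8 kcal/mol, which is the computed value to the tenth; on this step the class's rule is the closer of the two.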